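Dear colleague, on both sides of this step the molecule keeps every bond and every stereocentre, and the start and the end are drawn alike. The ring alone changes its shape, and whatever hangs on it goes along.

The molecule: `[O:8]1[C@H:11]([CH2:2]OS(NC(=O)[C@H](CC(C)C)N)(=O)=O)[C@H:7]([C@H:4]([C@@H:5]([CH2:6]1)[n:1]1[cH:10]nc2c1ncnc2N)[OH:9])[OH:3]`.

The part that moves is the six-membered ring C11, C7, C4, C5, C6, O8, with O8 as its only ring oxygen, sitting between C6 and C11.

Behind geometries and energies stands the neural network potential OrbMol v2.

Now walk around the ring. C11 carries the methylene C2, which leads through an oxygen to a sulfonyl group, and the nitrogen on that sulfonyl is acylated by a leucine unit. C7 and C4 carry the hydroxyl groups O3 and O9. C5 carries an adenine through N1, a nitrogen of its five-membered ring, and C10 is the ring carbon beside N1. C6 is a bare methylene.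

The motion is a tetrahydropyran ring leaving its chair.

The drawing fixes the connections and the stereocentres, and it leaves the shape in space open. Which chair does the path start from, with which groups axial and which equatorial? Is that chair the lower of the two? What form does the ring reach, and does the adenine stay put while the ring moves? How much energy does the step take?

Take the start first. The chair is the one in which C2 on C11 is equatorial, O3 on C7 is equatorial, O9 on C4 is axial and N1 on C5 is axial. Whether this chair is the lower of the two was not computed.

Then follow the ring. The ring starts as a chair and ends as a boat-like form. The total pucker of the ring goes from 0.53 Å in the chair to 0.55 Å at the saddle point and to 0.75 Å in the boat-like form. The group joined through C5-N1 turns as well.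

Now the energies.

Gas-phase electronic energy is meant, measured from the starting minimum, save where noted.

Leaving the chair costs a 6.3 kcal/mol barrier in electronic energy.

The path was traced from a single starting conformer.

The boat-like form sits behind a barrier of 4.9 kcal/mol in electronic energy for the way back. The end lies 1.4 kcal/mol above the start in electronic energy. In free energy at 298 K the end lies at 0.7 kcal/mol against the start. With thermal terms counted, the climb carries 6.6 kcal/mol as the free energy of activation at 298 K (low modes after Grimme).

The potential was fitted to ωB97M-V in def2-TZVPD.

Keep these figures tied to this ring and this path.

This is the first leg of a ring inversion; the way on to the other chair was not computed.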